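Notes for later, on this step: `c1(NNc2cc(c(cc2)C)Cl)c[c:8]([nH:6]c(=O)[nH]1)=[O:7].C[OH:4]>>Clc1cc(ccc1C)NNc1c[c:8]([n:6]c([nH]1)=O)[OH:7].C[OH:4]`.

The forecaster's first thought was that the methanol should bridge N6 and O7 and pass the two protons around in one shuttle. The change drawn is a proton shift from a nitrogen to the oxygen of the carbonyl group beside it, with methanol carrying the proton. Reading the drawing: the ring has six atoms, two of them nitrogens. A chain of two nitrogens links it to a benzene ring with a chlorine and a methyl group. In the reactant, O7 is the carbonyl oxygen on C8, N6 carries H6 and sits next to C8, and the methanol holds H4 on O4. In the product, the former H4 sits on O7 and the former H6 sits on O4. So O7-H4 and H6-O4 form, while N6-H6 and H4-O4 break.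

The forecaster expected the step to be uphill because the product would give up the amide-like character of the ring carbonyl. The barrier should exceed that cost. It reasoned that the methanol bridge would spare the step the heavy cost of a direct shift. It argued that the position of N6 between two carbonyl-type carbons would make H6 fairly acidic. The hydrazine substituent was expected to make O7 somewhat more basic and to help it accept H4. Charge separation should still cost energy. From these points the forecaster inferred a value for the barrier. The forecaster reasoned that an uphill step should have a late transition state with both protons shared. It expected O7 to act as a good base and H4-O4 to stretch substantially. It thought N6-H6 should stretch about as far.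

For what comes next, energies are gas-phase electronic energy, measured from the complex of the two partners. Behind both energies and geometries stands OrbMol v2, a neural network potential. The potential mimics ωB97M-V with def2-TZVPD. The electronic energies were corrected by a small network taught on related steps at the potential's target DFT level. The step carries a 9.5 kcal/mol reaction energy, from start to end of the path, where the products stay together as one complex. The climb to the transition state comes out as a 19.7 kcal/mol barrier. The blind forecast of 19.0 kcal/mol for the barrier lies 0.7 kcal/mol under the calculated value. A single conformer and arrangement of the partners was followed, and a lower one is not ruled out.

One note on the bonds: the Wiberg bond orders were computed with GFN2-xTB. The forming bonds come next. H6-O4 in the transition structure, 1.17 Å, is shorter than O7-H4, 1.25 Å. The product has O7-H4 of length 0.99 Å at the product end of the path and H6-O4 at 0.98 Å in the path's last minimum. At the saddle point, the same bonds show a bond order of 0.38 for O7-H4 at the saddle point and a bond order of 0.51 for H6-O4. Around C8, the saddle point has a bond order of 1.27 for C8-N6 and a bond order of 1.38 for C8-O7.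

The breaking bonds at the saddle point show a bond order of 0.35 for N6-H6 and a bond order of 0.46 for H4-O4. On the nitrogen side, the reactant has N6-H6 measuring 1.02 Å at the reactant end of the path, and the saddle point has N6-H6 at 1.33 Å at the transition state. The forecast of 1.28 Å for N6-H6 is 0.05 Å shorter than the calculated value. For the methanol's bond, the reactant has an H4-O4 separation of 0.97 Å at the reactant end of the path, and the saddle point has H4-O4 at 1.18 Å in the transition structure. The forecast of 1.28 Å for H4-O4 is 0.10 Å longer than the calculated value. Zero-point energy is not part of the electronic energies, and a hydrogen moves in this step.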